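`C=[CH:7][CH2:8][C@H:4](N)[N:6](C)C`

Four atoms, C4, N6, C7 and C8, make up the ring at the saddle point of `C=[CH:7][CH2:8][C@H:4](N)[N:6](C)C>>N[CH:4]=[CH2:8].C=[CH:7][N:6](C)C`. Read the drawn reactant along its chain: C7 carries the terminal methylene and is joined to C8, C8 is joined to C4, and C4 bears both the amino group and the dimethylamino nitrogen N6. In the products N6 stands on C7, while C4 and C8 make up the second molecule, with the amino group still on C4. So N6-C7 forms, C8-C7 breaks, C4-N6 breaks, and C4-C8 rises to a double bond.

Before any number is trusted, its origin has to be known. The saddle point and the minima on both sides were optimised at B3LYP-D3(BJ)/def2-SVP, and every other level here is a single point on those geometries. Three things then need asking. How high is the barrier at the level of the optimisation? What is the reaction energy there? And how far do both numbers differ at the other levels?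

What follows is electronic energy at B3LYP-D3(BJ)/def2-SVP in the gas phase wherever nothing else is named, with each barrier counted from the minimum at the reactant end of the path. For the saddle point the calculation finds a barrier of 69.6 kcal/mol in electronic energy above the minimum at the reactant end of the path at B3LYP-D3(BJ)/def2-SVP in the gas phase. The step as a whole carries a 7.6 kcal/mol reaction energy in electronic energy between the minima at the two ends of the path at B3LYP-D3(BJ)/def2-SVP in the gas phase.

What does the dispersion term do to the barrier? Answering that takes the level stripped of the term. The first single point brings a barrier of 70.7 kcal/mol in electronic energy above the minimum at the reactant end of the path at B3LYP/def2-SVP//B3LYP-D3(BJ)/def2-SVP in the gas phase. Beside it stands a 5.5 kcal/mol reaction energy in electronic energy between the minima at the two ends of the path at B3LYP/def2-SVP//B3LYP-D3(BJ)/def2-SVP in the gas phase. At B3LYP-D3(BJ)/def2-SVP, in electronic energy, the D3(BJ) dispersion term lowers the barrier, counted from the minimum at the reactant end of the path, by 1.1 kcal/mol.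

Two levels remain, each with another functional and another basis set than the geometry's own. What barrier does M06-2X/def2-TZVP assign to this saddle point? That single point brings a barrier of 73.9 kcal/mol in electronic energy above the minimum at the reactant end of the path at M06-2X/def2-TZVP//B3LYP-D3(BJ)/def2-SVP in the gas phase. For the step as a whole it carries a 9.0 kcal/mol reaction energy in electronic energy between the minima at the two ends of the path at M06-2X/def2-TZVP//B3LYP-D3(BJ)/def2-SVP in the gas phase. How far does that barrier stand from the one at the geometry's own level? In electronic energy in the gas phase, the change from B3LYP-D3(BJ)/def2-SVP to M06-2X/def2-TZVP//B3LYP-D3(BJ)/def2-SVP raises the barrier, counted from the minimum at the reactant end of the path, by 4.3 kcal/mol.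

One level is left. What barrier does ωB97M-V/def2-TZVP assign to this saddle point? That single point brings a barrier of 74.3 kcal/mol in electronic energy above the minimum at the reactant end of the path at ωB97M-V/def2-TZVP//B3LYP-D3(BJ)/def2-SVP in the gas phase. For the step as a whole it carries a 9.9 kcal/mol reaction energy in electronic energy between the minima at the two ends of the path at ωB97M-V/def2-TZVP//B3LYP-D3(BJ)/def2-SVP in the gas phase. And the distance from the geometry's own level? In electronic energy in the gas phase, the change from B3LYP-D3(BJ)/def2-SVP to ωB97M-V/def2-TZVP//B3LYP-D3(BJ)/def2-SVP raises the barrier, counted from the minimum at the reactant end of the path, by 4.7 kcal/mol.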